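What can be trusted before any number arrives? Only the drawing: `C[C:7](=[CH2:8])[CH2:3][S@@:1](C)=[N:5]C(=O)C(F)(F)F>>C[C:7]([CH2:8][N:5](C(=O)C(F)(F)F)[S:1]C)=[CH2:3]`. Sulfur S1 carries a methyl group and is doubly bonded to N5, and N5 bears the trifluoroacetyl group. The third group on S1 is the methylene C3, which is joined to C7. C7 carries a methyl group of its own and is doubly bonded to the methylene end C8. The step drawn here, read from left to right, is a [2,3] rearrangement of an allyl sulfilimine to an N-allyl sulfenamide. Comparing the two sides, C8-N5 forms and C3-S1 breaks, while C7-C3 rises to a double bond and C8-C7 drops to a single bond.

What could be said of the cost from the structures alone? The forecaster reasoned that the polarised link between S1 and N5 would make N5 a good internal nucleophile. It thought the C3-S1 bond weak and ready to lengthen. It reasoned that the trifluoroacetyl group would temper that nucleophilicity a little and that the methyl group on C7 would lower the barrier a bit. The forecaster pictured a cyclic transition state with breaking and forming well synchronized. The forecaster reasoned that a weak charge-separated ylide would give way to a normal carbon-nitrogen single bond and a neutral sulfur-nitrogen single bond. The forecaster concluded that the barrier would be easy to cross and that the step would run strongly downhill.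

A height means nothing until its terms are stated. Here the level is ωB97M-V/def2-TZVP//B3LYP-D3(BJ)/def2-SVP in the gas phase, energies are told in electronic energy and a barrier is measured from the reactant at its lowest located minimum, save where something else is named. The calculation puts the saddle point at a barrier of 25.4 kcal/mol in electronic energy above the reactant at its lowest located minimum at ωB97M-V/def2-TZVP//B3LYP-D3(BJ)/def2-SVP in the gas phase. The blind forecast of 18.0 kcal/mol for the barrier in electronic energy above the reactant at its lowest located minimum at ωB97M-V/def2-TZVP//B3LYP-D3(BJ)/def2-SVP in the gas phase lies 7.4 kcal/mol under the calculated value.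

Does the number hang on where the count begins? Counted from the end of the path itself, the same saddle point gives a barrier of 25.3 kcal/mol in electronic energy above the minimum at the reactant end of the path at ωB97M-V/def2-TZVP//B3LYP-D3(BJ)/def2-SVP in the gas phase.

And what does the choice of method do to it? The barrier in electronic energy above the reactant at its lowest located minimum in the gas phase, always with the saddle point and the minima on both sides as optimised at B3LYP-D3(BJ)/def2-SVP, comes to 13.7 kcal/mol at B3LYP-D3(BJ)/def2-SVP, 15.6 kcal/mol at B3LYP/6-31G(d), 22.7 kcal/mol at PBE0-D3(BJ)/def2-TZVP, 20.9 kcal/mol at ωB97X-D/def2-SVP and 25.4 kcal/mol at ωB97M-V/def2-TZVP. How far does each stand from the method that supplied the geometries? From B3LYP-D3(BJ)/def2-SVP to B3LYP/6-31G(d)//B3LYP-D3(BJ)/def2-SVP the barrier, counted from the reactant at its lowest located minimum, rises by 1.9 kcal/mol; both barriers are in electronic energy in the gas phase. Next, from B3LYP-D3(BJ)/def2-SVP to ωB97X-D/def2-SVP//B3LYP-D3(BJ)/def2-SVP the barrier, counted from the reactant at its lowest located minimum, rises by 7.2 kcal/mol; both barriers are in electronic energy in the gas phase. Last, from B3LYP-D3(BJ)/def2-SVP to PBE0-D3(BJ)/def2-TZVP//B3LYP-D3(BJ)/def2-SVP the barrier, counted from the reactant at its lowest located minimum, rises by 9.0 kcal/mol; both barriers are in electronic energy in the gas phase.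

Where does the step lead? The calculation finds a -16.5 kcal/mol reaction energy in electronic energy between the reactant and the product, each at its lowest located minimum at ωB97M-V/def2-TZVP//B3LYP-D3(BJ)/def2-SVP in the gas phase. The blind forecast of -24.0 kcal/mol for the reaction energy in electronic energy between the reactant and the product, each at its lowest located minimum at ωB97M-V/def2-TZVP//B3LYP-D3(BJ)/def2-SVP in the gas phase lies 7.5 kcal/mol under the calculated value. The path itself shows a -14.3 kcal/mol reaction energy in electronic energy between the minima at the two ends of the path at ωB97M-V/def2-TZVP//B3LYP-D3(BJ)/def2-SVP in the gas phase. The same path also gives a -23.0 kcal/mol reaction energy in electronic energy between the minima at the two ends of the path at B3LYP-D3(BJ)/def2-SVP in the gas phase.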